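`C[C:9](=[O:7])[CH:2]=[C:5]=[O:1].COC[CH:8]=[O:10]`

What does replacing the methyl group on C9 by a chlorine atom do to the barrier for the ring closure of `CC(=O)C=C=O`, or of its chloro counterpart `O=C=CC(=O)Cl`, with the aldehyde `COCC=O`? The methyl case as drawn is `C[C:9](=[O:7])[CH:2]=[C:5]=[O:1].COC[CH:8]=[O:10]>>COC[C@H:8]1[O:7][C:9](C)=[CH:2][C:5](=[O:1])[O:10]1`, and the chloro case carries the same labels. C9 bears the varied group and the carbonyl oxygen O7, and it is joined through C2 to the ketene carbon C5, which carries O1. The aldehyde brings C8 and O10, with the methoxymethyl chain on C8. O7-C8 and C5-O10 are the two new bonds. C9-C2 rises to a double bond, while O7-C9, C2-C5 and C8-O10 each drop to a single bond. The product `COC[C@@H:8]1[O:10][C:5](=[O:1])[CH:2]=[C:9](C)[O:7]1` has a six-membered ring holding two oxygens. The varied group stands on C9, an atom that forms no new bond but is bonded to O7, which does.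

The forecaster reasoned that O10 would attack the ketene carbon C5. It argued that the barrier would depend on how readily C5 accepts electron density. Chlorine on C9 was expected to draw density out of the conjugated chain and make C5 a better acceptor. Methyl was expected to donate weakly and leave C5 somewhat less electrophilic. The forecaster expected the chloro member to have the lower barrier, and it guessed the size of the gap.

Energies are given in electronic energy at ωB97M-V/def2-TZVP//B3LYP-D3(BJ)/def2-SVP in the gas phase, unless something else is named, and a barrier is counted from the separated molecules. The blind forecast that the chloro member would have the lower barrier does not hold: the barrier in electronic energy above the separated molecules at ωB97M-V/def2-TZVP//B3LYP-D3(BJ)/def2-SVP in the gas phase for the chloro member, 3.2 kcal/mol, is higher than that for the methyl member, 1.8 kcal/mol. On the size of the effect, the blind forecast of 2.0 kcal/mol for the gap by which the chloro member would lie below the other, both barriers taken in electronic energy above the separated molecules at ωB97M-V/def2-TZVP//B3LYP-D3(BJ)/def2-SVP in the gas phase, came out 3.4 kcal/mol too large. For the pair, the barrier in electronic energy above the separated molecules at ωB97M-V/def2-TZVP//B3LYP-D3(BJ)/def2-SVP in the gas phase of the methyl member lies 1.4 kcal/mol below that of the chloro member.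

The answer now moves to the two transition states, taken one forming bond at a time. The bond orders are of Wiberg's kind, in the IAO basis, at B3LYP-D3(BJ)/def2-SVP. The transition state is early in both members. The varied group is linked through C9 to O7, and the question turns to O7-C8. O7-C8 at the transition state of the chloro member, 2.20 Å, is shorter than that bond at the transition state of the methyl member, 2.29 Å. As for bond order, O7-C8 has made 17% of its change in bond order at the transition state of the chloro member, while O7-C8 has made 12% of its change in bond order at the transition state of the methyl member. At the ketene end the bond in question is C5-O10. C5-O10 at the transition state of the chloro member, 1.83 Å, is shorter than that bond at the transition state of the methyl member, 2.11 Å, and the share of its change in bond order that C5-O10 has made at the transition state of the chloro member, 40%, is larger than that at the transition state of the methyl member, 19%.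

Each member also has its own pair of forming bonds to compare. C5-O10 at the transition state of the chloro member, 1.83 Å, is shorter than O7-C8, 2.20 Å, and at the transition state of the chloro member, O7-C8 is less advanced than C5-O10. C5-O10 at the transition state of the methyl member, 2.11 Å, is shorter than O7-C8, 2.29 Å.

At the end of the step stands the ring product: the reaction energy in electronic energy between the separate, relaxed molecules of the two sides at ωB97M-V/def2-TZVP//B3LYP-D3(BJ)/def2-SVP in the gas phase for the methyl member, -33.5 kcal/mol, is lower than that for the chloro member, -23.1 kcal/mol.

Does the O7-C8 distance at the transition state go along with the barrier here? In this pair the lower barrier in electronic energy above the separated molecules at ωB97M-V/def2-TZVP//B3LYP-D3(BJ)/def2-SVP in the gas phase goes with the longer O7-C8 distance at the transition state.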